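At the reactant end of the path stand two separate molecules, the ketene `O=[C:8]=[CH:4]Cl` and the aldehyde `C[Si](C)(C)CC[CH:7]=[O:3]`. In the ketene, C8 is the central carbon of a cumulated chain: it carries a doubly bonded oxygen on one side and is doubly bonded to C4 on the other. C4 bears the chlorine and a hydrogen. In the aldehyde, C7 is the carbonyl carbon and O3 its oxygen, and a chain of two methylene groups links C7 to the trimethylsilyl group.

The product `C[Si](C)(C)CC[C@H:7]1[O:3][C:8](=O)[C@H:4]1Cl` is a lactone with a four-membered ring of three carbons and one oxygen. Reading around that ring gives C7, C4, C8 and O3. Each molecule contributes two of these atoms: C4 and C8 come from the ketene, C7 and O3 from the aldehyde. The chlorine remains on C4, the silyl-bearing chain remains on C7, and C8 keeps its doubly bonded oxygen outside the ring. Both C4 and C7 are drawn as stereocentres in the product.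

Two bonds form, C4-C7 and C8-O3. In the same step, C4-C8 drops to a single bond, and C7-O3 drops to a single bond as well. This reading of the structures leaves three questions open. How high is the barrier? Where along the path does the transition state lie? And do C4-C7 and C8-O3 change together or one after the other?

Answering them calls for a common footing. Barriers are counted from the complex of the two partners; unless something else is named they are given in electronic energy, in the gas phase, at B3LYP-D3(BJ)/def2-SVP. By bond order is meant the Wiberg bond order in the IAO basis, by charge the IAO charge.

The pairs of atoms to watch are C4 with C7 and C8 with O3. On the climb, at 26% of the stretch of the path in which the bonds change the electronic energy at B3LYP-D3(BJ)/def2-SVP in the gas phase is 20.9 kcal/mol above the complex of the two partners, with C4-C7 at 2.39 Å (bond order 0.21), C8-O3 at 1.80 Å (0.41).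

The next place to look is the saddle point itself. The transition state comes at 28% of the stretch of the path in which the bonds change, and judged by how far the bond changes have come, the transition state is early. The calculation assigns the step a barrier in electronic energy above the complex of the two partners at B3LYP-D3(BJ)/def2-SVP in the gas phase that comes to 21.0 kcal/mol. Right beside it stands a barrier in electronic energy above the complex of the two partners at ωB97M-V/def2-TZVP//B3LYP-D3(BJ)/def2-SVP in the gas phase that comes to 22.7 kcal/mol.

The remaining question concerns the two new bonds. C4-C7 is half changed at 41% of the stretch of the path in which the bonds change, and C8-O3 is half changed at 31% of that stretch. Along the path the bonds change in one stage.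

What remains to inspect is the product end of the path, with the ring of the lactone. There, at 98% of the stretch of the path in which the bonds change the electronic energy at B3LYP-D3(BJ)/def2-SVP in the gas phase is 13.6 kcal/mol below the complex of the two partners, with C4-C7 at 1.59 Å (bond order 0.93), C8-O3 at 1.38 Å (0.99).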